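Notes to self on the cycloaddition `C[C:5](c1ccccc1)=[N+:8]=[N-:2].[CH2:7]=[CH2:4]>>C[C@:5]1(c2ccccc2)[N:8]=[N:2][CH2:4][CH2:7]1`. Start with what is drawn. In `C[C:5](c1ccccc1)=[N+:8]=[N-:2]` the carbon C5 carries a methyl group and a phenyl ring and is double-bonded to N8, which holds the formal positive charge; N2 is the terminal nitrogen with the formal negative charge. The other molecule, `[CH2:7]=[CH2:4]`, is bare: C7 and C4 are both methylene ends with no substituent at all. In the product `C[C@:5]1(c2ccccc2)[N:8]=[N:2][CH2:4][CH2:7]1` a five-membered ring has closed. C5-C7 forms and N2-C4 forms. C5-N8 drops to a single bond, and C7-C4 drops to a single bond as well. C5 ends up with four different neighbours and is a stereocentre in the product as drawn.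

At the saddle point the reacting atoms form a ring of five atoms. All structures were optimised at B3LYP-D3(BJ)/def2-SVP; each of the other levels is a single point on those structures.

Questions to keep open. How high is the barrier at the geometry's own level? What do the remaining levels give for the same saddle point? Which way, and by how much, does each one shift the number?

Convention before any energy: barriers are counted from the separated molecules; unless something else is named they are given in electronic energy, in the gas phase, at B3LYP-D3(BJ)/def2-SVP. For the climb itself, on the geometries optimised at B3LYP-D3(BJ)/def2-SVP, the saddle point's and those of the minima on both sides, the barrier in electronic energy above the separated molecules in the gas phase comes to 11.3 kcal/mol at B3LYP-D3(BJ)/def2-SVP, 18.5 kcal/mol at B3LYP/def2-SVP, 13.4 kcal/mol at B3LYP-D3(BJ)/def2-TZVP, 15.9 kcal/mol at M06-2X/def2-TZVP, 11.8 kcal/mol at PBE0-D3(BJ)/def2-TZVP and 14.2 kcal/mol at ωB97X-D/6-311+G(d,p).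

Now the reaction energies, starting at the geometry's own level, where the calculation finds a -31.1 kcal/mol reaction energy in electronic energy between the separate, relaxed molecules of the two sides at B3LYP-D3(BJ)/def2-SVP in the gas phase. With the dispersion term left off, the result is a -24.7 kcal/mol reaction energy in electronic energy between the separate, relaxed molecules of the two sides at B3LYP/def2-SVP//B3LYP-D3(BJ)/def2-SVP in the gas phase. Next in line is a -26.9 kcal/mol reaction energy in electronic energy between the separate, relaxed molecules of the two sides at B3LYP-D3(BJ)/def2-TZVP//B3LYP-D3(BJ)/def2-SVP in the gas phase. Then comes a -34.0 kcal/mol reaction energy in electronic energy between the separate, relaxed molecules of the two sides at M06-2X/def2-TZVP//B3LYP-D3(BJ)/def2-SVP in the gas phase. After that I have a -37.1 kcal/mol reaction energy in electronic energy between the separate, relaxed molecules of the two sides at PBE0-D3(BJ)/def2-TZVP//B3LYP-D3(BJ)/def2-SVP in the gas phase. The final entry is a -38.3 kcal/mol reaction energy in electronic energy between the separate, relaxed molecules of the two sides at ωB97X-D/6-311+G(d,p)//B3LYP-D3(BJ)/def2-SVP in the gas phase.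

Shifts of the barrier, same order of levels. Set against B3LYP-D3(BJ)/def2-SVP, B3LYP/def2-SVP//B3LYP-D3(BJ)/def2-SVP raises the barrier, counted from the separated molecules, by 7.2 kcal/mol, both in electronic energy in the gas phase. Set against B3LYP-D3(BJ)/def2-SVP, B3LYP-D3(BJ)/def2-TZVP//B3LYP-D3(BJ)/def2-SVP raises the barrier, counted from the separated molecules, by 2.1 kcal/mol, both in electronic energy in the gas phase. Set against B3LYP-D3(BJ)/def2-SVP, M06-2X/def2-TZVP//B3LYP-D3(BJ)/def2-SVP raises the barrier, counted from the separated molecules, by 4.6 kcal/mol, both in electronic energy in the gas phase. Set against B3LYP-D3(BJ)/def2-SVP, PBE0-D3(BJ)/def2-TZVP//B3LYP-D3(BJ)/def2-SVP moves the barrier, counted from the separated molecules, by 0.5 kcal/mol, which counts as about the same, both in electronic energy in the gas phase. Set against B3LYP-D3(BJ)/def2-SVP, ωB97X-D/6-311+G(d,p)//B3LYP-D3(BJ)/def2-SVP raises the barrier, counted from the separated molecules, by 2.9 kcal/mol, both in electronic energy in the gas phase.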